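Look at this step with me: `[C:3](C)([CH:7]=[CH2:10])([O:2][c:4]1c(cc([c:5](OCc2c(-c3ccccc3)c(ccc2)-c2ccccc2)[cH:8]1)Cl)C=O)C>>C(=O)C1[C:4]([C@H:8]([CH2:10][CH:7]=[C:3](C)C)[C:5](=C(Cl)C=1)OCc1cccc(-c2ccccc2)c1-c1ccccc1)=[O:2]`. The first thing the forecaster thought was that much of the cost should come from giving up the benzene ring. What happens here is a Claisen rearrangement of an allyl aryl ether.

What can you read off the drawing? C3 carries two methyl groups and the vinyl carbons C7 and C10, and it is bonded to O2. O2 is bonded to the ring carbon C4. C8 is the ring carbon between C4 and C5, and it carries a hydrogen. Between the two drawings, C10-C8 forms and C3-O2 breaks. In the product, O2 is doubly bonded to C4, the allyl double bond has moved from C10-C7 to C7-C3, and C8 carries the new chain.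

What do those two methyl groups do? The forecaster reasoned that they would weaken C3-O2 and would stabilize positive, allyl-like character developing at C3. It concluded that they should bring the barrier below that of a simple allyl aryl ether.

And the ring substituents? The forecaster argued that the formyl group would make the aryloxy fragment a better leaving group. It reasoned that the benzyloxy group on C5 should add electron density at C8 and should help that carbon act as a nucleophile.

What about the shape of the transition state? The forecaster pictured a transition state shaped by bond breaking, with C3-O2 stretched; it expected the forming C10-C8 to be longer than C3-O2 there.

Now turn to the calculation. A neural network potential named OrbMol v2 produced energies and geometries. Energies are gas-phase electronic energy, counted from the minimum at the start of the path.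

How high does the barrier lie? The climb comes out as a barrier of 32.7 kcal/mol. The blind forecast of 30.5 kcal/mol for the barrier lies 2.2 kcal/mol under the calculated value. The path was followed from one starting conformer.

What does the transition state look like? Bond orders are Wiberg's, taken from GFN2-xTB. In the allyl part you read C7-C3 with a bond order of 1.41 at the transition state and C10-C7 with a bond order of 1.49. Around the ring you read C4-C8 with a bond order of 1.17, C8-C5 with a bond order of 1.25 and O2-C4 with a bond order of 1.49. The two bonds drawn as changing appear as C3-O2 with a bond order of 0.21 and C10-C8 with a bond order of 0.31.

Now the distances, and C3-O2 comes up for you here. The reactant has C3-O2 measuring 1.46 Å at the start of the path. The saddle point has C3-O2 of length 2.22 Å in the transition structure. The guess of 2.30 Å for C3-O2 is 0.08 Å longer than the calculated value.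

And the new bond? Look at the product, which has a C10-C8 distance of 1.57 Å at the path's product end. The saddle point shows C10-C8 measuring 2.22 Å at the saddle. The guess of 2.45 Å for C10-C8 is 0.23 Å longer than the calculated value. The potential was fitted to ωB97M-V with def2-TZVPD. A fit to DFT on similar steps lowered the energy of the saddle point by three tenths of a kcal/mol.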